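What is meant by the barrier of the step below, and how high is it?

As drawn, `c1(ccc(/[N:11]=[CH:6]\[C@H](NC(OC(C)(C)C)=O)CCCCCC)cc1)F.C1[C@@H]([C:8]([OH:4])=O)[N:3](CC1)/[CH:9]=[CH:10]\C>>C1/[N+:3](=[CH:9]\[C@@H:10]([C@H:6]([NH:11]c2ccc(cc2)F)[C@@H](CCCCCC)NC(=O)OC(C)(C)C)C)[C@@H](CC1)[C:8](=O)[O-:4]`, the imine carbon C6 is bonded to a stereocentre that bears a hexyl chain and a carbamate nitrogen with a tert-butyl group, and N11 carries a fluorinated phenyl ring. In the propanal proline enamine, C10 carries a methyl group and C9 is bonded to the ring nitrogen N3. The ring carbon next to N3 bears the carboxylic acid group, with C8 as its carbon and H4 bonded to O4. The proline ring is five-membered.

Two bonds form, C6-C10 and N11-H4, and H4-O4 breaks. C9-C10 drops to a single bond, N3-C9 becomes double, and C6-N11 becomes single. The product carries a formal positive charge on N3 and a formal negative charge on O4. The change drawn is an addition of a proline enamine to an imine.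

How high is the saddle point of this step? How far does that number move with the kind of energy, and how far with the zero of the count?

For the energies, the scale is gas-phase electronic energy, from the separate molecules, where nothing else is named. Both energies and geometries were taken from a neural network potential named OrbMol v2. The computation finds a barrier that comes to 9.5 kcal/mol above the separated molecules, in electronic energy. The path was traced from a single initial conformer.

The next kind of energy on hand is free energy. Here, the barrier counted from the isolated molecules climbs by 16.1 kcal/mol as free energy (298 K, 1 atm, low modes after Grimme) replaces electronic energy. The saddle point then has a barrier that comes to 25.6 kcal/mol above the separate molecules, in free energy. In the treatment of low modes after Grimme, the entropy of each vibration lies between that of a harmonic oscillator and that of a free rotor, the softer the vibration the closer to the rotor, while zero-point energy and enthalpy stay harmonic.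

From where is the barrier counted? Two partners offer two zeros: the molecules apart, or the pair that they form. Counting from the partners' complex instead of the isolated molecules adds 11.2 kcal/mol to the electronic barrier. On that count the saddle point has a barrier that comes to 20.7 kcal/mol above the complex of both partners, in electronic energy. Beside it stands a barrier that comes to 22.2 kcal/mol above the complex of the two partners, in free energy.

The step has a reaction energy of 0.5 kcal/mol between the path's two minima (counted from the reactants' complex, not from the separated molecules), in electronic energy. The potential imitates ωB97M-V in def2-TZVPD. A fit to DFT on related steps lowered the energy of the saddle point by three tenths of a kcal/mol. Zero-point energy is left out of the electronic energies, while a hydrogen moves in this step.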